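Structures first: `CC(=O)/[CH:5]=[N+:4](/C)[O-:8].OC[C:2]#[CH:6]>>CC(=O)[C@H:5]1[N:4](C)[O:8][CH:6]=[C:2]1CO`. C5 carries an acetyl group and one hydrogen, and it is double-bonded to N4. N4 bears a methyl group and O8, which holds the negative charge as drawn. On the other partner, C2 carries a hydroxymethyl group, while C6 is the terminal alkyne carbon with its hydrogen. C5-C2 and O8-C6 are the two new bonds, and they close a five-membered ring of C5, N4, O8, C6 and C2. C5-N4 drops to a single bond, and C2-C6 drops to a double bond.

The step drawn here, read from left to right, is a 1,3-dipolar cycloaddition of a nitrone to an alkyne.

The forecaster reasoned that the acetyl group on C5 would make the nitrone electron-poor. It reasoned that the filled orbital of the alkyne would then control the reaction by donating into the nitrone. The forecaster thought that this orbital would have its largest coefficient on C6, so that pairing C5 with C2 would be the electronically less comfortable choice. It expected the hydroxymethyl group on C2 to add some cost next to C5. The forecaster concluded that the barrier should lie somewhat above that of a simple nitrone and alkyne. The forecaster expected a strongly negative reaction energy, with the pi bonds traded for two sigma bonds in the new ring. It thought that lost conjugation between the acetyl group and the nitrone should partly offset this gain.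

Now the saddle point, which is s-trans: the oxygen of the carbonyl group on C5 lies on the side of its bond to C5 away from C5-N4. Here the level is ωB97M-V/def2-TZVP//B3LYP-D3(BJ)/def2-SVP in the gas phase, energies are told in electronic energy and a barrier is measured from the separated molecules, save where something else is named. The saddle point sits at a barrier that comes to 11.1 kcal/mol in electronic energy above the separated molecules at ωB97M-V/def2-TZVP//B3LYP-D3(BJ)/def2-SVP in the gas phase. The blind forecast of 19.0 kcal/mol for the barrier in electronic energy above the separated molecules at ωB97M-V/def2-TZVP//B3LYP-D3(BJ)/def2-SVP in the gas phase was 7.9 kcal/mol too high.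

Next, the kinds of energy. Adding zero-point energy gives a barrier that comes to 12.1 kcal/mol in electronic energy with zero-point energy above the separated molecules at ωB97M-V/def2-TZVP//B3LYP-D3(BJ)/def2-SVP in the gas phase. The enthalpy of activation is the heat content of the saddle point minus that of the separated molecules, with zero-point and thermal energy included. Enthalpy gives a barrier that comes to 11.6 kcal/mol in enthalpy above the separated molecules at ωB97M-V/def2-TZVP//B3LYP-D3(BJ)/def2-SVP in the gas phase. Free energy gives a barrier that comes to 24.8 kcal/mol in free energy (harmonic, 1 atm) above the separated molecules at ωB97M-V/def2-TZVP//B3LYP-D3(BJ)/def2-SVP in the gas phase. Treating the low modes differently gives a barrier that comes to 25.2 kcal/mol in free energy (low modes after Grimme, 1 atm) above the separated molecules at ωB97M-V/def2-TZVP//B3LYP-D3(BJ)/def2-SVP in the gas phase. The standard state comes next: the low-mode treatment has a barrier that comes to 23.3 kcal/mol in free energy (low modes after Grimme, 1 M) above the separated molecules at ωB97M-V/def2-TZVP//B3LYP-D3(BJ)/def2-SVP in the gas phase.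

Now the same geometries at other levels. With the saddle point and the minima on both sides kept as optimised at B3LYP-D3(BJ)/def2-SVP, the barrier in electronic energy above the separated molecules in the gas phase comes to 7.0 kcal/mol at B3LYP-D3(BJ)/def2-SVP, 14.1 kcal/mol at B3LYP/6-31G(d), 6.2 kcal/mol at B3LYP-D3(BJ)/6-31G(d), 9.3 kcal/mol at ωB97X-D/def2-SVP and 11.1 kcal/mol at ωB97M-V/def2-TZVP.

Two shifts close the barrier notes. The barrier, counted from the separated molecules, rises by 3.7 kcal/mol on the way from the gas phase into the SMD (solvation model based on density) continuum model of acetonitrile, at B3LYP-D3(BJ)/def2-SVP, in electronic energy. Then, the barrier, counted from the separated molecules, rises by 2.3 kcal/mol on the way from the gas phase into the SMD (solvation model based on density) continuum model of toluene, at B3LYP-D3(BJ)/def2-SVP, in electronic energy.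

Where the step leads is the last question. The path has a reaction energy of -41.2 kcal/mol in electronic energy between the minima at the two ends of the path at ωB97M-V/def2-TZVP//B3LYP-D3(BJ)/def2-SVP in the gas phase. The step also has a reaction energy of -52.3 kcal/mol in electronic energy between the separate, relaxed molecules of the two sides at ωB97M-V/def2-TZVP//B3LYP-D3(BJ)/def2-SVP in the gas phase. The blind forecast of -37.0 kcal/mol for the reaction energy in electronic energy between the separate, relaxed molecules of the two sides at ωB97M-V/def2-TZVP//B3LYP-D3(BJ)/def2-SVP in the gas phase was 15.3 kcal/mol too high.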